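Which bonds change in the step `C[N-:8][N+:4]#[C:6]C(F)(F)F.C1CC[C:3](=[O:2])C1>>C[N:8]1[N:4]=[C:6](C(F)(F)F)[O:2][C:3]12CCCC2`, and how large is its barrier?

The ring of atoms in which the bonds change holds, at the saddle point, five atoms: N8, N4, C6, O2 and C3. As drawn, from left to right, this step is a 1,3-dipolar cycloaddition of a nitrile imine to a carbonyl group.

The nitrile imine `C[N-:8][N+:4]#[C:6]C(F)(F)F` brings the chain of N8, N4 and C6. N8 carries a methyl group and a formal negative charge. N4 carries a formal positive charge and has a triple bond to C6. C6 carries the trifluoromethyl group. The ketone `C1CC[C:3](=[O:2])C1` is cyclopentanone, a carbocycle of five carbon atoms. Four of them are methylene groups, and the fifth is C3, which has a double bond to O2. No hydrogen atom stands on any of the reacting atoms, and the methyl group, the trifluoromethyl group and the four methylene groups keep their bonds as drawn.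

Two bonds form. C6-O2 forms between the end carbon of the nitrile imine and the carbonyl oxygen. N8-C3 forms between the methylated nitrogen and the carbonyl carbon. C6-N4 drops to a double bond. O2-C3 drops to a single bond. The product `C[N:8]1[N:4]=[C:6](C(F)(F)F)[O:2][C:3]12CCCC2` is drawn neutral, with no formal charge on N8 or N4. Its new ring is closed by C6-O2 and N8-C3. C6 now bears O2 and the trifluoromethyl group, and C3 bears O2, N8 and two carbons of the carbocycle, which makes C3 a spiro centre shared by both rings.

Counted from the separated molecules; in this class two molecules meet at the saddle point; all at B3LYP-D3(BJ)/def2-SVP in the gas phase, the geometries and harmonic frequencies too. The energy that vibrations keep at absolute zero, the zero-point energy, differs between starting point and saddle point: that difference is added. A correction of +0.9 kcal/mol leads from 5.2 kcal/mol in electronic energy to 6.1 kcal/mol with zero-point energy. In the 39 reactions counted for this class the median correction is +1.4 kcal/mol, four in five from +0.8 kcal/mol to +1.9 kcal/mol. A margin of 0.6 kcal/mol around the electronic barrier plus 1.4 kcal/mol took in at least four in five of these reactions: keep it for a further reaction. Here: 6.6 kcal/mol by the sum, 6.1 kcal/mol by the calculation: 0.5 kcal/mol apart, inside the margin.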